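The bonds to be made in `[N-:6]=[N+:1]=[O:3].C[C:8](CC#N)=[CH2:5]>>C[C@:8]1(CC#N)[N:6]=[N:1][O:3][CH2:5]1` are O3-C5 and N6-C8. The step drawn here, read from left to right, is a 1,3-dipolar cycloaddition of nitrous oxide to an alkene. Nitrous oxide is drawn as the chain N6, N1, O3, with a formal negative charge on the terminal nitrogen N6 and a formal positive charge on the central nitrogen N1. Its partner is an alkene with the double bond C5-C8: C5 is a methylene end, and C8 carries a methyl group and a cyanomethyl group. O3-N1 drops to a single bond, and C5-C8 drops to a single bond. The product is an uncharged ring of five atoms, in which C8 is a stereocentre bearing N6, the methyl group and the cyanomethyl group, and C5 is a ring methylene bearing O3. Barriers from the separated molecules, in electronic energy, in the gas phase, on geometries optimised at B3LYP-D3(BJ)/def2-SVP. At M06-2X/def2-TZVP this step's barrier is 33.5 kcal/mol, at ωB97M-V/def2-TZVP 30.5 kcal/mol: a move by -3.0 kcal/mol. Computed alike, 284 steps of its class show a median move of -2.9 kcal/mol; eight of ten of those steps lie between -3.3 kcal/mol and -2.6 kcal/mol: this step lies inside that span. Take the barrier at M06-2X/def2-TZVP of a next step computed alike and add the median of its class; the barrier at ωB97M-V/def2-TZVP should lie within 0.4 kcal/mol of that: eight of ten or more of the counted steps lay inside. The bare distance between this step's two barriers is 3.0 kcal/mol; adding the median gives 30.6 kcal/mol and leaves 0.1 kcal/mol: within the allowance. This step is one of the 284 steps counted.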